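`O=[C:6]=[C:8](Cl)Cl.CC[C:2]#[C:5]C(F)F`

Both reactions start from the same ketene, `O=C=C(Cl)Cl`, and both join it to an alkyne that carries an ethyl group on C2. The difluoromethyl member is drawn as `O=[C:6]=[C:8](Cl)Cl.CC[C:2]#[C:5]C(F)F>>CC[C:2]1=[C:5](C(F)F)[C:8](Cl)(Cl)[C:6]1=O`, and the trimethylsilyl member as `O=[C:6]=[C:8](Cl)Cl.CC[C:2]#[C:5][Si](C)(C)C>>CC[C:2]1=[C:5]([Si](C)(C)C)[C:8](Cl)(Cl)[C:6]1=O`. In both, two bonds form, C8-C5 and C6-C2. C8-C6 drops to a single bond, and C2-C5 ends as a double bond. Each product holds a four-membered ring.

One thing differs: the group on C5. C5 gains a bond through C8-C5, so the change sits directly on a reacting atom. C2, which gains the other new bond, is its neighbour.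

What has to be known? How high is the barrier in each member? Does a group on C5 alter C8-C5, the bond at its own atom, and does anything reach C6-C2 next door? Where does each reaction end?

Barriers come in first, and an energy needs its terms fixed: unless something else is named, an energy here is an electronic energy at ωB97M-V/def2-TZVP on geometries from B3LYP-D3(BJ)/def2-SVP in the gas phase and a barrier is counted from the complex of the two partners. The calculation finds that from the trimethylsilyl member to the difluoromethyl member the barrier in electronic energy above the complex of the two partners at ωB97M-V/def2-TZVP//B3LYP-D3(BJ)/def2-SVP in the gas phase goes up by 8.5 kcal/mol, from 15.4 kcal/mol to 23.9 kcal/mol.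

A barrier alone tells nothing about the structure at its top. What has to be examined there is each new bond. How long are C8-C5, on the altered atom, and C6-C2, one atom along? C6-C2 at the transition state of the difluoromethyl member, 1.74 Å, is shorter than C8-C5, 2.76 Å. C6-C2 at the transition state of the trimethylsilyl member, 1.76 Å, is shorter than C8-C5, 2.73 Å.

A distance is one measure, and talk of how far a bond has come needs a definition: the bond orders are of Wiberg's kind, in the IAO basis, at B3LYP-D3(BJ)/def2-SVP. Which new bond has come further in each member? Taking the members in turn, C6-C2 is further along than C8-C5 at the transition state of the trimethylsilyl member, and at the transition state of the difluoromethyl member, C6-C2 is further along than C8-C5. Where on the path does the saddle point stand? In the calculation, the transition state is early in both members. Do the members part on any of these measures? Set side by side, the two members are about the same in the C8-C5 distance, the C6-C2 distance, the mean share of their change in bond order that the two forming bonds have made and the synchronicity, all at the transition state.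

The end of the path is still open. For the two products, the reaction energy in electronic energy between the minima at the two ends of the path at ωB97M-V/def2-TZVP//B3LYP-D3(BJ)/def2-SVP in the gas phase for the difluoromethyl member, -51.3 kcal/mol, is lower than that for the trimethylsilyl member, -44.8 kcal/mol.

A sceptic asks one thing more: what do the barriers come to with the method that produced the geometries? That method shows a 12.8 kcal/mol barrier in electronic energy above the complex of the two partners at B3LYP-D3(BJ)/def2-SVP in the gas phase for the trimethylsilyl member. Beside it stands an 18.7 kcal/mol barrier in electronic energy above the complex of the two partners at B3LYP-D3(BJ)/def2-SVP in the gas phase for the difluoromethyl member.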